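Here is the step, a thienyl ketone meeting an iridium hydride: `O=C1O[C@@H](C[C:3](c2cccs2)=[O:6])c2ccccc21.[IrH+:1]<-1<-2<-3<-4<-5(<-[cH]6[cH]2[cH]5[cH]4[cH-]63)[N:5](CC[NH2:4]1)S(=O)(C)=O>>O=C1O[C@@H](C[C@@H:3](c2cccs2)[OH:6])c2ccccc21.[Ir+:1]<-1<-2<-3<-45([N:5](S(=O)(=O)C)CC[NH:4]5)<-[cH]5[cH]4[cH]3[cH]1[cH-]52`. The origin of both geometries and energies is a neural network potential named OrbMol v2. Begin at the far end of the ketone, at the benzene ring fused to the lactone. Walk along the lactone ring to its carbon bearing the side chain, then through the methylene group to C3, which holds the thiophene ring and the carbonyl oxygen O6. Now cross to the other partner and arrive at the metal. What sits on it? At the start Ir1 carries cyclopentadienyl and a mesylated ethylenediamine. N5 carries the methanesulfonyl group, N4 carries H4, and Ir1 carries H1. What charge does the complex bear? The charges drawn on the metal and on its ring cancel, and the complex is neutral. And what happens in the step? The change drawn is a transfer of two hydrogens, one from iridium and one from nitrogen, to a carbonyl group. In the drawing C3-H1 and O6-H4 form while Ir1-H1 and N4-H4 break. At the start and at the end the two drawn molecules lie together as a single complex. The aromatic ring on C3 faces the ring ligand of Ir1, and the opposite arrangement was not computed.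

The forecaster saw the structures, the type of step, the method and a remark on the start, and no number. The forecaster took the metal for a saturated hydride whose acidic proton H4 sat on the neutral amine N4. The sulfonyl group, it reasoned, drew charge from N5, which left the metal less hydridic but made N4-H4 a better donor, and the bare ring pushed fewer electrons than a fully methylated ring would, which left H1 only moderately hydridic and firmly held. It expected O6 to dock on H4 first, which arranged Ir1, H1, C3, O6, H4 and N4 into a closed ring, and it judged that the thienyl ring donated into the carbonyl and weakened C3 as a target yet gained a weak attractive contact with the ring ligand. It pictured one concerted, uneven step outside the inner sphere of the metal, with the hydride leading and H4 staying largely on N4 at the saddle, then sliding to O6 without any intermediate. With only the internal hydrogen bond to ease charge separation, it committed to a modest barrier. It judged the step slightly uphill, as the strong metal-hydride bond and lost carbonyl conjugation offset the new carbon-hydrogen and oxygen-hydrogen bonds, while nitrogen donation and the hydrogen bond from the alcohol to N4 supported the amido product. At the saddle it pictured C3-H1 well stretched and Ir1-H1 only modestly lengthened.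

Where do the hydrogens stand in the calculation? At the saddle point the hydride lies nearer to carbon than to the metal but still bridges both, and the proton is on the move. At the outset Ir1-H1 is 1.58 Å, at the top 1.98 Å. For Ir1-H1 in the transition state the guess was 1.73 Å, 0.25 Å too short. C3-H1 is 1.20 Å at the top and 1.09 Å at the finish. The guess for C3-H1 at the saddle, 1.52 Å, lay 0.32 Å too long. N4-H4 moves from 1.02 Å at the outset to 1.15 Å at the top. O6-H4 is 0.98 Å at the finish. No length is given for O6-H4 in the transition state, where the method is less sure. The angle N4-H4-O6 measures 166° at the top. O6-C3 goes from 1.22 Å through 1.33 Å at the top to 1.41 Å. At the outset Ir1-N4 is 2.14 Å, at the top 2.10 Å, at the finish 1.96 Å. Ir1-N5 comes to 2.05 Å at the top, against 2.09 Å at the outset and 2.00 Å at the finish.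

And the energies? OrbMol v2 imitates ωB97M-V/def2-TZVPD; a small network trained at this level on similar steps corrected its electronic energies. Electronic energies contain no zero-point energy, and a hydrogen moves in this step. Counting starts at the first minimum, in gas-phase electronic energy. The step faces a 23.3 kcal/mol barrier. The start is one located arrangement of the partners, in one conformer, which need not be the lowest. The guess of 12.0 kcal/mol for the barrier came out 11.3 kcal/mol too low. The second minimum sits 7.5 kcal/mol above the first, which leaves an activation barrier of 15.8 kcal/mol for the way back. For end minus start the forecast came to 2.0 kcal/mol, 5.5 kcal/mol too low.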